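Which bonds change in the step `COC[C@@H]1C[N:9]([Si:5](C)(C)C)[C:2]1=[O:3]>>COC[C@@H]1C[N:9]=[C:2]1[O:3][Si:5](C)(C)C`, and where does its computed barrier stand among steps of its class?

The answer starts from the groups on the reacting atoms of the reactant `COC[C@@H]1C[N:9]([Si:5](C)(C)C)[C:2]1=[O:3]`. N9 carries a trimethylsilyl group through Si5, C2 carries the carbonyl oxygen O3, and N9 and C2 are bonded to each other, so the reactant holds an amide unit with silicon on its nitrogen. The step drawn here, read from left to right, is a 1,3-shift of a silyl group from nitrogen to oxygen.

N9 and C2 are both members of a four-membered ring. Its other two members are a methylene carbon, bonded to N9, and a methine carbon, bonded to C2. That methine carbon is the stereocentre of the molecule and bears a methoxymethyl group. Si5 bears three methyl groups in addition to N9. O3 is bonded to C2 alone, through a double bond. Si5 and O3 share no bond in the reactant: Si5 is attached to N9, and O3 to C2.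

The step has one reactant and one product, and the two are isomers. One bond forms and one breaks, and two change their order. Si5-O3 forms and Si5-N9 breaks. N9-C2 rises to a double bond, and C2-O3 drops to a single bond. The bonds at the stereocentre, the bonds at the ring methylene carbon and the bonds of the methoxymethyl group stand outside this list. The product `COC[C@@H]1C[N:9]=[C:2]1[O:3][Si:5](C)(C)C` keeps the ring of four atoms, and what is new in it is the double bond within the ring between N9 and C2, with N9 now free of silicon and O3 now linking C2 to Si5.

The geometries come from B3LYP-D3(BJ)/def2-SVP; the barriers, electronic energies in the gas phase, count from the reactant at its lowest located minimum. At B3LYP/def2-SVP this step's barrier is 38.4 kcal/mol, at B3LYP-D3(BJ)/def2-SVP 39.9 kcal/mol: a move by +1.5 kcal/mol. That move has a median of +1.0 kcal/mol in its class (77 steps computed alike) and runs from +0.5 kcal/mol to +1.5 kcal/mol in eight of ten: this step lies at the upper edge of that span. For a next step of this class computed alike: add the class's median to the barrier at B3LYP/def2-SVP and allow for 0.5 kcal/mol: so near the sum came to the barrier at B3LYP-D3(BJ)/def2-SVP in eight of ten or more of these steps. For this step too the sum came within the allowance: 39.4 kcal/mol, 0.5 kcal/mol from its barrier at B3LYP-D3(BJ)/def2-SVP.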